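The bonds to be broken in `O=C[C@@H]1[C@@H](c2ccco2)[C@H:3]2[CH:8]=[CH:6][C@@H:5]1[C:1](=O)[O:4]2>>O=[C:1]=[O:4].O=C[C@@H]1[C@@H](c2ccco2)[CH:3]=[CH:8][CH:6]=[CH:5]1` are C5-C1 and C3-O4, and the double bonds to be made lie on pairs of atoms already joined. The step drawn here, read from left to right, is a retro-Diels-Alder loss of carbon dioxide from the bicyclic adduct of a 2-pyrone and an alkene.

The reactant `O=C[C@@H]1[C@@H](c2ccco2)[C@H:3]2[CH:8]=[CH:6][C@@H:5]1[C:1](=O)[O:4]2` is a bicycle with C3 and C5 as its bridgeheads, each bearing one hydrogen, and three bridges of two atoms run between them. One bridge is the alkene, C6-C8, with C8 on C3 and C6 on C5. The second is the lactone link: C1 carries a carbonyl oxygen and is bonded to C5, while the ring oxygen O4 is bonded to C3. The third consists of two saturated carbons. The one on C3 bears a furan ring, attached through a carbon next to the furan oxygen, and the one on C5 bears a formyl group.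

Loss of C1 with its two oxygens gives carbon dioxide, `O=[C:1]=[O:4]`, in which O4-C1 rises to a double bond. The other product is `O=C[C@H]1[CH:5]=[CH:6][CH:8]=[CH:3][C@@H]1c1ccco1`, a six-membered carbocycle. In this ring, C5-C6 and C8-C3 rise to double bonds and C6-C8 drops to a single bond. C3 now bears its hydrogen, C8 and the furan-bearing carbon, and C5 bears its hydrogen, C6 and the formyl-bearing carbon.

Geometries from B3LYP-D3(BJ)/def2-SVP; on them electronic energies in the gas phase, barriers from the reactant at its lowest located minimum. -0.4 kcal/mol: by so much this step's barrier moves from M06-2X/def2-TZVP, 38.7 kcal/mol, to ωB97M-V/def2-TZVP, 38.3 kcal/mol. The 244 steps of its class computed alike show -0.5 kcal/mol in the median for that change, eight of ten between -0.7 kcal/mol and -0.2 kcal/mol: this step lies inside that span. The barrier at ωB97M-V/def2-TZVP of a next step computed alike is estimated by its barrier at M06-2X/def2-TZVP with the class's median added, give or take 0.3 kcal/mol: it held in eight of ten or more of these steps. This step's own barriers, 38.7 kcal/mol at M06-2X/def2-TZVP and 38.3 kcal/mol at ωB97M-V/def2-TZVP, differ by 0.4 kcal/mol; adding the median gives 38.2 kcal/mol and leaves 0.1 kcal/mol: within the allowance. This step is not among the 244 steps counted.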